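`COc1ccc([C:3](=[O:2])[Si:7](C)(C)C)cc1>>COc1ccc([C:3][O:2][Si:7](C)(C)C)cc1`

`C[Si:7](C)(C)[C:3](c1c(F)c(F)c(F)c(F)c1F)=[O:2]>>C[Si:7](C)(C)[O:2][C:3]c1c(F)c(F)c(F)c(F)c1F`

As drawn, from left to right, either reaction is a 1,2-shift of silicon from carbon to oxygen in an acylsilane.

One change separates the two structures: the ring on C3, a 4-methoxyphenyl ring in the 4-methoxyphenyl member and a pentafluorophenyl ring in the pentafluorophenyl member. Everything else is shared. In each reactant, C3 is a carbonyl carbon: double-bonded to O2, bonded to Si7 of a trimethylsilyl group, and bonded to the ring. In the 4-methoxyphenyl member, the methoxy group stands on the ring carbon opposite the one attached to C3, and the other four open ring positions carry hydrogen. In the pentafluorophenyl member, all five ring carbons apart from the attachment carbon carry fluorine.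

Bond changes, once for both: Si7-O2 forms, Si7-C3 breaks, and C3-O2 drops to a single bond. Si7 keeps its three methyl groups throughout. Location of the varied group: it is bonded directly to C3, a reacting atom that loses its bond to Si7. The ring holds no labelled atom, and its bond to C3 is drawn alike on both sides.

Products: each is a neutral carbene as drawn. C3 ends with two bonds, one to the ring and one to O2, and O2 bridges C3 and Si7.

One set of geometries, from B3LYP-D3(BJ)/def2-SVP, serves both kinds of energy, and the harmonic frequencies come from there too; all barriers here come from one level, B3LYP-D3(BJ)/def2-SVP, in the gas phase; the zero of both barriers is the reactant at its lowest located minimum; at 1.0 kcal/mol or less a gap counts as too close to call; to get the zero-point-corrected energy, the harmonic vibrations' zero-point energy is added to the electronic energy.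

The barriers in electronic energy are 34.1 kcal/mol for the 4-methoxyphenyl member and 36.4 kcal/mol for the pentafluorophenyl member: the 4-methoxyphenyl member has the lower barrier, by 2.3 kcal/mol.

For the 4-methoxyphenyl member the barrier in the zero-point-corrected energy is 33.1 kcal/mol, for the pentafluorophenyl member it is 35.4 kcal/mol: the two lie 2.3 kcal/mol apart, and the 4-methoxyphenyl member has the lower barrier.

With the change of the kind of energy the 4-methoxyphenyl member's barrier moves by -1.0 kcal/mol and the pentafluorophenyl member's by -1.0 kcal/mol: taken as the pentafluorophenyl member's barrier less the 4-methoxyphenyl member's, the gap is +2.3 kcal/mol before the change and after, the same to the tenth.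

Over 98 counted pairs, made of 80 reactions of this class, a single barrier moves by a median of 1.0 kcal/mol, the gap of a pair by a median of 0.1 kcal/mol, signs left aside; eight of ten gaps stay within 0.2 kcal/mol; of the 60 pairs whose gap is called in electronic energy, the order in the zero-point-corrected energy is the same in 59, the reverse in none and too close to call in 1; this pair is one of those counted.

When a further pair of the class is taken up, the gap in the zero-point-corrected energy is usually found within 0.2 kcal/mol of the gap in electronic energy; a single barrier is another matter: its median move, 1.0 kcal/mol, is at least twice the gap's, 0.1 kcal/mol; these numbers are on the change of the kind of energy alone, not on how true the harmonic treatment is.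

Here the gap moves by 0.0 kcal/mol, which is within the allowance of 0.2 kcal/mol; the pair's order holds: the 4-methoxyphenyl member has the lower barrier in electronic energy and in the zero-point-corrected energy.

How often such an estimate holds was counted on some computed cases of the class; for further cases it may hold less often.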